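`C[Si](C)(C)C[C:7]#[N+:1][CH-:8][C:5](C)=[O:6]`

C7-O6 is the one bond to make in `C[Si](C)(C)C[C:7]#[N+:1][CH-:8][C:5](C)=[O:6]>>C[Si](C)(C)C[c:7]1[o:6][c:5](C)[cH:8][n:1]1`, and no bond has to break outright. On the left, C7 carries the trimethylsilylmethyl group and is drawn triple to N1, which bears the positive charge. N1 is bonded to C8, which bears the negative charge, and C8 is bonded to the carbonyl carbon C5, which carries a methyl group and is double-bonded to O6. On the right, the five ring atoms are C7, O6, C5, C8 and N1, and neither formal charge remains. Bonds already present change as well: C5-O6 drops to a single bond, C8-C5 rises to a double bond, and C7-N1, drawn triple on the left, is a double bond in the ring on the right.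

The step drawn here, read from left to right, is a ring closure of a C-acyl nitrile ylide to an oxazole.

For a chemist who wants to make use of this closure, the open points are plain. How high is the saddle point on the way to the ring? How much energy lies between the two sides? And how far does each number differ from one level of theory to another? The saddle point and the minima on both sides were optimised at B3LYP-D3(BJ)/def2-SVP, and every other level here is a single point on those structures. What follows is electronic energy at B3LYP-D3(BJ)/def2-SVP in the gas phase wherever nothing else is named, with each barrier counted from the reactant at its lowest located minimum.

Start with the climb at the level that found the saddle point: closing C7-O6 takes a barrier in electronic energy above the reactant at its lowest located minimum at B3LYP-D3(BJ)/def2-SVP in the gas phase that comes to 2.0 kcal/mol. What does a second functional, with its own basis set, make of these structures? The single point carries a barrier in electronic energy above the reactant at its lowest located minimum at M06-2X/6-311+G(d,p)//B3LYP-D3(BJ)/def2-SVP in the gas phase that comes to 2.2 kcal/mol. What about a third functional on the basis set of the geometry? Here the closure has a barrier in electronic energy above the reactant at its lowest located minimum at ωB97X-D/def2-SVP//B3LYP-D3(BJ)/def2-SVP in the gas phase that comes to 2.0 kcal/mol. And that third functional on a second basis set? The closure then shows a barrier in electronic energy above the reactant at its lowest located minimum at ωB97X-D/def2-TZVP//B3LYP-D3(BJ)/def2-SVP in the gas phase that comes to 2.3 kcal/mol.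

Now the other end of the path, the ring against the open chain. The calculation arrives at a reaction energy of -34.0 kcal/mol in electronic energy between the separate, relaxed molecules of the two sides at B3LYP-D3(BJ)/def2-SVP in the gas phase. The second functional brings a reaction energy of -39.8 kcal/mol in electronic energy between the separate, relaxed molecules of the two sides at M06-2X/6-311+G(d,p)//B3LYP-D3(BJ)/def2-SVP in the gas phase. The third functional on its first basis set brings a reaction energy of -41.0 kcal/mol in electronic energy between the separate, relaxed molecules of the two sides at ωB97X-D/def2-SVP//B3LYP-D3(BJ)/def2-SVP in the gas phase, and on its second basis set comes a reaction energy of -39.8 kcal/mol in electronic energy between the separate, relaxed molecules of the two sides at ωB97X-D/def2-TZVP//B3LYP-D3(BJ)/def2-SVP in the gas phase.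

Back to the barrier, this time set against the level of the geometry, in the same order of levels. To begin with, in electronic energy in the gas phase, the change from B3LYP-D3(BJ)/def2-SVP to M06-2X/6-311+G(d,p)//B3LYP-D3(BJ)/def2-SVP moves the barrier, counted from the reactant at its lowest located minimum, by 0.2 kcal/mol, which counts as about the same. Next, in electronic energy in the gas phase, the change from B3LYP-D3(BJ)/def2-SVP to ωB97X-D/def2-SVP//B3LYP-D3(BJ)/def2-SVP moves the barrier, counted from the reactant at its lowest located minimum, by 0.0 kcal/mol, which counts as about the same. Finally, in electronic energy in the gas phase, the change from B3LYP-D3(BJ)/def2-SVP to ωB97X-D/def2-TZVP//B3LYP-D3(BJ)/def2-SVP moves the barrier, counted from the reactant at its lowest located minimum, by 0.3 kcal/mol, which counts as about the same.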